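`C1CC1[C:7]#[N+:2][O-:8].C/[CH:3]=[CH:5]/C=O`

The groups at the reacting atoms can be read from the drawing: a cyclopropyl group on C7, a methyl group on C3 and an aldehyde group on C5, in `C1CC1[C:7]#[N+:2][O-:8].C/[CH:3]=[CH:5]/C=O>>C[C@H:3]1[C:7](C2CC2)=[N:2][O:8][C@@H:5]1C=O`. The step drawn here, read from left to right, is a 1,3-dipolar cycloaddition of a nitrile oxide to an alkene.

The nitrile oxide `[O-:8][N+:2]#[C:7]C1CC1` presents a chain of three reacting atoms. C7 is joined by a triple bond to N2, which bears a formal positive charge, and N2 is joined by a single bond to O8, which bears a formal negative charge. C7 carries no hydrogen; its one other neighbour is a carbon of the three-membered cyclopropyl ring. The alkene `C/[CH:3]=[CH:5]/C=O` has its double bond between C3 and C5. Each of these two carbons bears one hydrogen; C3 also bears the methyl group and C5 the aldehyde group, whose carbonyl carbon is attached directly to C5. The methyl and aldehyde groups are drawn trans across the double bond.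

Two bonds form in this step: C7-C3 joins the carbon end of the nitrile oxide to the methyl-bearing alkene carbon, and O8-C5 joins its oxygen end to the aldehyde-bearing alkene carbon. C3-C5 drops to a single bond, and C7-N2 drops to a double bond. The product `C[C@H:3]1[C:7](C2CC2)=[N:2][O:8][C@@H:5]1C=O` holds a new five-membered ring of C3, C7, N2, O8 and C5, drawn without formal charges; C7 bears the cyclopropyl group, C3 the methyl group and a hydrogen, C5 the aldehyde group and a hydrogen, and C3 and C5 are now stereocentres.

Geometries from B3LYP-D3(BJ)/def2-SVP; on them electronic energies in the gas phase, barriers from the separated molecules. This step's barrier is 15.2 kcal/mol at M06-2X/def2-TZVP and 11.9 kcal/mol at ωB97M-V/def2-TZVP: it moves by -3.3 kcal/mol. The 1,453 steps of its class computed alike show -3.1 kcal/mol in the median for that change, eight of ten between -3.7 kcal/mol and -2.2 kcal/mol: this step lies inside that span. For a next step of this class computed alike: add the class's median to the barrier at M06-2X/def2-TZVP and allow for 0.9 kcal/mol: so near the sum came to the barrier at ωB97M-V/def2-TZVP in eight of ten or more of these steps. For this step the sum is 12.1 kcal/mol and the barrier at ωB97M-V/def2-TZVP 11.9 kcal/mol: 0.2 kcal/mol apart, within the allowance.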